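`c1ccc([C:4]#[N+:8][S-:6])cc1.CO[C:5]#[CH:7]>>CO[c:5]1[s:6][n:8][c:4](-c2ccccc2)[cH:7]1`

`[CH:4]#[N+:8][S-:6].CO[C:5]#[CH:7]>>CO[c:5]1[s:6][n:8][cH:4][cH:7]1`

As drawn, from left to right, either reaction is a 1,3-dipolar cycloaddition of a nitrile sulfide to an alkyne.

The alkyne partner is the same in both reactions: a terminal alkyne with the triple bond C7-C5, a methoxy group on C5 and a hydrogen atom on C7. The other partner in each reaction is a nitrile sulfide, a three-atom chain of C4, N8 and S6, drawn with a triple bond C4-N8, a positive formal charge on N8 and a negative formal charge on S6. Two bonds form in each reaction, C4-C7 and S6-C5, and they join the two ends of the chain to the two alkyne carbons. No bond breaks as drawn. C4-N8 and C7-C5, each triple in the reactants, remain in the product as bonds of the new ring. The one group that is changed sits on C4: a phenyl ring in the phenyl member, a hydrogen atom in the hydrogen member. It therefore stands directly on a reacting atom, at one end of the new bond C4-C7. Each product is a neutral five-membered isothiazole ring of S6, N8, C4, C7 and C5, with sulfur bonded to nitrogen. In this ring the methoxy group stays on C5, C7 keeps its hydrogen atom, and C4 keeps the group that varies.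

Either member's barrier starts from the separated molecules; the level and the medium stay the same throughout: B3LYP-D3(BJ)/def2-SVP, in the gas phase; each structure is optimised at B3LYP-D3(BJ)/def2-SVP, and the harmonic frequencies are computed on it at the same level; two barriers that lie 1.0 kcal/mol or less apart count as too close to call; 298.15 K and 1 atm, ideal gas, are the conditions of the free energies; two freely moving molecules have become one body at the saddle point, which trades translation and rotation for vibration, and the free energy counts this trade where the electronic energy does not.

In electronic energy, the phenyl member has a barrier of 8.0 kcal/mol and the hydrogen member one of 7.7 kcal/mol; the gap, 0.3 kcal/mol, is too close to call.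

The phenyl member's barrier stands at 19.6 kcal/mol and the hydrogen member's at 18.1 kcal/mol in free energy; the gap is 1.5 kcal/mol, and the lower barrier is the hydrogen member's.

Going from electronic energy to free energy, the barrier of the phenyl member moves by +11.6 kcal/mol, that of the hydrogen member by +10.4 kcal/mol: the gap (the hydrogen member's barrier less the phenyl member's) goes from -0.3 kcal/mol to -1.5 kcal/mol and so moves by 1.2 kcal/mol.

Among 312 counted pairs that 247 reactions of the class form, barriers move by 11.5 kcal/mol in the median, gaps by 0.4 kcal/mol, each taken without its sign; in eight of ten pairs the gap moves by 1.0 kcal/mol at most; of the 99 pairs whose gap is called in electronic energy, the order in free energy is the same in 73, the reverse in none and too close to call in 26; the count takes in this pair too.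

For a further pair of this class, the gap in electronic energy carries over to free energy as it is, within 1.0 kcal/mol in eight cases of ten; a barrier by itself moves by 11.5 kcal/mol in the median, at least twice as far as a gap (0.4 kcal/mol); these numbers leave aside how near the harmonic treatment comes to the truth.

Here the gap moves by 1.2 kcal/mol, which is beyond the allowance of 1.0 kcal/mol; in electronic energy the two are too close to call; in free energy the hydrogen member has the lower barrier.

How often such an estimate holds was counted on some computed cases of the class; for further cases it may hold less often.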